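The bonds to be made and broken can be read from the labelled reaction `O=[C:4]1[CH2:9][CH2:5][C@@H:6]1OC(F)(F)F>>O=[C:4]=[CH2:9].FC(F)(F)O[CH:6]=[CH2:5]`. As drawn, from left to right, this step is a [2+2] cycloreversion of a cyclobutanone to a ketene and an alkene. C9-C5 and C6-C4 break. C9-C4 rises to a double bond, and C5-C6 rises to a double bond. The reactant, `O=[C:4]1[CH2:9][CH2:5][C@@H:6]1OC(F)(F)F`, has a ring of four carbon atoms that holds a ketone carbonyl and bears one trifluoromethoxy group. The carbonyl oxygen stands on C4. C9 and C5 are methylene groups, each with two hydrogens, and they are ring neighbours. C6 bears one hydrogen and the oxygen of the trifluoromethoxy group, and it is the one stereocentre drawn in the reactant. Each product carries two of the ring carbons: C4 and C9 in the ketene, C5 and C6 in the alkene. The ketene, `[CH2:9]=[C:4]=O`, is an open chain of oxygen, C4 and C9, with C4 doubly bonded to both of its neighbours and C9 as a methylene end. The alkene, `[CH2:5]=[CH:6]OC(F)(F)F`, is trifluoromethyl vinyl ether, with C5 as its methylene end. On this side C6 is an alkene carbon, and the stereocentre of the reactant is gone. All energies are electronic energies in the gas phase; one set of geometries, optimised at B3LYP-D3(BJ)/def2-SVP, serves both levels; by reaction energy is meant the difference between the separate, relaxed molecules of the two sides. For this step the calculation gives a reaction energy of 24.2 kcal/mol at B3LYP-D3(BJ)/def2-SVP and of 17.5 kcal/mol at B3LYP-D3(BJ)/def2-TZVP; the shift is -6.7 kcal/mol. For this class (53 counted steps), the median shift is -6.6 kcal/mol, with eight of ten between -7.3 kcal/mol and -6.1 kcal/mol; this step, one of those counted, lies inside that span. On a further step of the class, the estimate of the reaction energy at B3LYP-D3(BJ)/def2-TZVP is the value at B3LYP-D3(BJ)/def2-SVP less 6.6 kcal/mol, usually to within 0.7 kcal/mol, that span's farthest reach from its median; that margin is on the change of level alone. For this step the rule yields 24.2 kcal/mol less 6.6 kcal/mol, that is 17.6 kcal/mol, where B3LYP-D3(BJ)/def2-TZVP gives 17.5 kcal/mol; 0.1 kcal/mol apart, inside the margin.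

How often such an estimate holds was counted on some computed cases of the class; for further cases it may hold less often.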